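At the reactant end of the path no bond has started to change, and everything is still one bicyclic molecule. The step as drawn is `COC(=O)[C@:3]12[C@@](C)(C=O)C[C@H:9]([CH:4]=[CH:6]1)[O:2][C:7]2=O>>COC(=O)[C:3]1=[CH:6][CH:4]=[CH:9]C[C@]1(C)C=O.O=[C:7]=[O:2]`. As drawn, from left to right, this step is a retro-Diels-Alder loss of carbon dioxide from the bicyclic adduct of a 2-pyrone and an alkene.

What does the reactant look like? Two bridgehead atoms, C3 and C9, are linked by three bridges. One bridge is the pair C6 and C4, joined by a double bond, with C6 on C3 and C4 on C9. The second is the lactone bridge: C7, which carries a carbonyl oxygen and is attached to C3, and the ring oxygen O2, which is attached to C9. The third is saturated: a quaternary carbon on C3 and a methylene group on C9. Any two of these bridges close a six-membered ring.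

What stands at the reacting atoms? C3 bears a methyl ester group and no hydrogen. Its neighbour in the saturated bridge, the quaternary carbon, bears a methyl group and a formyl group. C9 bears one hydrogen and has the methylene group next to it. C6 and C4 bear one hydrogen each. C7 has no substituent beyond its two oxygens.

Which bonds break? Two do: C3-C7 and C9-O2. They are the two bonds that tie the lactone bridge to the bridgeheads, so that bridge leaves as one unit, made up of C7, O2 and the carbonyl oxygen. O2-C7 rises to a double bond, and the unit is carbon dioxide.

What becomes of the atoms left behind? C3-C6 rises to a double bond, C4-C9 rises to a double bond, and C6-C4 drops to a single bond. The remaining six carbons, C3, C6, C4, C9, the methylene carbon and the quaternary carbon, form a single ring, a cyclohexadiene with its two double bonds conjugated. The methyl ester group now sits on a doubly bonded C3. The quaternary carbon keeps its methyl and formyl groups and its drawn configuration, and it is the one stereocentre of the three in the reactant that remains in the product.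

How far a bond has come means the share that it has made of its change in Wiberg bond order between the path's two ends; energies are electronic, at B3LYP-D3(BJ)/def2-SVP, in the gas phase, counted from the minimum at the reactant end of the path. 28.6 kcal/mol is the barrier, -18.1 kcal/mol the reaction energy. At the saddle point C3-C7 measures 1.89 Å (bond order 0.51) and C9-O2 measures 2.06 Å (bond order 0.32).

54%: so far, on the mean, the two breaking bonds have come at the saddle point; over 246 steps of the class, computed alike, the median is 54%, and the middle eight tenths run from 53% to 55%: this step lies at that median. Up to a reaction energy of -9.5 kcal/mol, their median, these steps make up the more downhill half, with saddle points at a median of 54%; the other half at 54%: within a point of each other: in this class the two halves do not part; this step is of the more downhill half. Three classes, computed alike and ordered by their median reaction energies, each with that median and, behind it, the median of how far the bonds have come at its saddle points: 33 steps of the kind a transfer of two hydrogens from a dihydroarene to an alkene, drawn as one step: -39.0 kcal/mol, 40%; this step's own class, 246 steps: -9.5 kcal/mol, 54%; 237 steps of the kind a loss of carbon dioxide from a 1,3,4-oxathiazol-2-one to a nitrile sulfide: +8.3 kcal/mol, 62%. In 0 of every 100 steps of this step's class the bond that stands in C3-C7's place is further along at the saddle point than the one in C9-O2's, in 100 the other way round; in 0 the two are level or no call can be made; in this step C9-O2 is the further along. In this step's class the bonds have come within one point of the class's median in eight of ten or more of the steps: so much to allow for on a next step of the class.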